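`C(N1C[CH2:3]1)[CH:8]=[O:5]`

Start with the ring of atoms in which the bonds change: at the saddle point of this step it has four members, C3, C8, O5 and H3, and you can find each of them in the reaction as drawn, `C(N1C[CH2:3]1)[CH:8]=[O:5]>>C1N2C[C@@H:3]2[C@@H:8]1[OH:5]`. A class here gathers steps in which the same bonds change; in this step a carbon-carbon bond forms, a hydrogen-oxygen bond forms, a carbon-hydrogen bond breaks and a carbon-oxygen double bond becomes a single bond; its fellow members are steps that start from one molecule, from two public data sets, recomputed here. The class takes in which changing bonds share an atom and leaves out all else in a structure; in size the members go up to 10 non-hydrogen atoms.

What is the starting molecule? It is one uncharged molecule, an aziridine: a three-membered ring of one nitrogen and two carbons, whose nitrogen carries a two-carbon chain, a methylene group and then an aldehyde group. C8 is the aldehyde carbon, it bears one hydrogen, and O5 is its oxygen. Where is C3? It is a methylene carbon of the three-membered ring, bonded to the nitrogen, and H3 is one of its two hydrogens.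

Now read off the changes. C3-H3 breaks and O5-H3 forms. C8-C3 forms and O5-C8 drops to a single bond. Each of the four reacting atoms stands in two of these bonds.

What is new on the right? A four-membered ring of C3, C8, the chain's methylene carbon and the nitrogen, which shares the bond between the nitrogen and C3 with the three-membered ring. C8 now bears a hydroxyl group, made of O5 and the former H3, and one hydrogen; C3 bears one hydrogen.

One level throughout, B3LYP-D3(BJ)/def2-SVP, geometries and harmonic frequencies included; 298.15 K, an ideal gas at 1 atm; in this class one molecule passes through the saddle point; each barrier is taken from the minimum at the reactant end of the path. A free energy of activation holds more than the electronic barrier: the changes in zero-point energy and thermal enthalpy, and the entropy change times minus the temperature. A correction of -2.9 kcal/mol leads from this step's barrier of 87.3 kcal/mol in electronic energy to 84.4 kcal/mol in free energy. 96 of this class's steps give a median correction of -2.3 kcal/mol; their middle four fifths span -3.3 kcal/mol to -1.1 kcal/mol; the step told here lies inside that range. With 2.3 kcal/mol taken off, the electronic barrier met the barrier in free energy within 1.2 kcal/mol in at least four of five counted steps; the same serves for a further step of the class. For this step the median correction gives 85.0 kcal/mol, the computed barrier 84.4 kcal/mol: a gap of 0.6 kcal/mol, inside the margin.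

How often such an estimate holds was counted on some computed cases of the class; for further cases it may hold less often.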